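On seeing the structures, the forecaster thought of a hydrogen that would have to cross a very small ring. The reactant is `Nc1ccc[nH]1`, the product `N=C1C=C[CH-][NH2+]1`, and the labelled reaction is `c1c[c:9]([NH2:4])[nH:7]c1>>C1=C[C:9](=[NH:4])[NH2+:7][CH-]1`. What can be read off the drawing? H4 starts on the exocyclic nitrogen N4 and ends on the ring nitrogen N7. N4-H4 breaks and N7-H4 forms. The two nitrogens are both joined to C9, so the reacting atoms N4, C9, N7 and H4 close a ring of four. In the drawn product N4-C9 rises to a double bond, N7 carries a formal positive charge and two hydrogens, and the ring carbon on its other side carries a formal negative charge.

The forecaster reasoned that both partial bonds to H4 would be bent away from their natural directions in so small a ring, and that this alone should make the crossing costly. It reasoned further that the product, with its separated charges and no surrounding medium to ease them, should lie high above the starting material. The forecaster argued that the barrier should combine these two costs. The forecaster inferred that a step so costly in energy would have a late transition state. It expected N4-H4 to be considerably stretched there, and it expected H4 to stand somewhat closer to N7 than to N4.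

What has to be known to test this? The place of H4 at the saddle point comes up at once. The hydrogen starts with N4-H4 measuring 1.02 Å at the reactant end of the path and ends with N7-H4 measuring 1.03 Å at the product end of the path. At the saddle point the calculation gives N7-H4 at 1.27 Å and N4-H4 at 1.43 Å at the transition state. Is this truly the motion of H4 between the two nitrogens? The calculation gives a single imaginary frequency of 1820i cm-1, and within that mode N4-H4 makes up 54% of the stretching of the two forming and breaking bonds in the imaginary mode.

Lengths say where the atom is; how far have the bonds themselves changed? A convention is needed here: charges are IAO charges and bond orders are Wiberg bond orders in the IAO basis, at B3LYP-D3(BJ)/def2-SVP. The calculation then finds a bond order of 0.48 for N7-H4 at the transition state and a bond order of 0.37 for N4-H4. On the degree of change, the two forming and breaking bonds have made 58% of their change in bond order on average. As for the two bonds against each other, at the transition state, N4-H4 and N7-H4 are about equally far along. And the frame that holds the two nitrogens? Around C9 the calculation gives a bond order of 1.43 for N4-C9 at the transition state and a bond order of 0.92 for C9-N7. Does H4 travel with much charge? The calculation assigns a charge of 0.25 e on H4 at the reactant end of the path and a charge of 0.30 e on H4 at the transition state.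

Now the energies, and again a convention has to be fixed: barriers are counted from the minimum at the reactant end of the path; unless something else is named they are given in electronic energy, in the gas phase, at ωB97M-V/def2-TZVP//B3LYP-D3(BJ)/def2-SVP. How high does the product lie? The calculation gives a reaction energy of 48.4 kcal/mol in electronic energy between the minima at the two ends of the path at ωB97M-V/def2-TZVP//B3LYP-D3(BJ)/def2-SVP in the gas phase. How high is the saddle point? The calculation gives a barrier of 77.4 kcal/mol in electronic energy above the minimum at the reactant end of the path at ωB97M-V/def2-TZVP//B3LYP-D3(BJ)/def2-SVP in the gas phase. Along the way, the path has a single stage.

That leaves the guesses, taken one at a time. On the forming bond: the blind forecast of 1.28 Å for N7-H4 at the transition state came out 0.01 Å too long, which counts as a hit. On the breaking bond: the forecast of 1.38 Å for N4-H4 came out 0.05 Å too short, which counts as a hit. On the character of the saddle point: the blind forecast that the transition state would be late does not hold: this is a central transition state. On the height: the blind forecast of 68.0 kcal/mol for the barrier in electronic energy above the minimum at the reactant end of the path at ωB97M-V/def2-TZVP//B3LYP-D3(BJ)/def2-SVP in the gas phase came out 9.4 kcal/mol too low.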